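Which bonds have to be made and broken in `Fc1ccc([C:1]#[N+:5][O-:7])cc1.COC[C:2]#[CH:6]>>COC[c:2]1[c:1](-c2ccc(F)cc2)[n:5][o:7][cH:6]1`? C1-C2 and O7-C6 have to be made, and the drawing shows no bond that breaks apart. The step drawn here, read from left to right, is a 1,3-dipolar cycloaddition of a nitrile oxide to an alkyne.

What are you looking at on the left? The nitrile oxide has C1 triple-bonded to N5, and N5 carries the formal positive charge. O7, singly bonded to N5, carries the formal negative charge. C1 also bears a phenyl ring with a fluorine para to C1. The alkyne is terminal, with C2 triple-bonded to C6. C6 carries a hydrogen, and C2 carries a methoxymethyl group, a methylene joined through oxygen to a methyl.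

And on the right? The product is an isoxazole, a neutral ring of five atoms running O7, N5, C1, C2, C6. Which alkyne carbon meets which end of the nitrile oxide? C2, the carbon with the methoxymethyl group, bonds to C1, and C6, the carbon with the hydrogen, bonds to O7. You find the fluorophenyl ring and the methoxymethyl group on neighbouring ring atoms, C1 and C2. What of the two triple bonds? C1-N5 and C2-C6, both triple on the left, are double bonds of the ring on the right.

Barriers are heights above the separated molecules; a solvent model enters by single points alone, on the geometries optimised in the gas phase; the barriers told here are electronic energies, all at B3LYP-D3(BJ)/def2-SVP. This step's barrier stands at 9.7 kcal/mol in the gas phase and at 11.9 kcal/mol in a conductor-like polarizable continuum model of acetonitrile; the shift with the change of medium is +2.2 kcal/mol. With 285 steps of this class counted, the shift of the barrier has +2.0 kcal/mol as its median and +1.1 kcal/mol to +2.9 kcal/mol as the span of eight in ten; this step is one of the counted; it lies within that span. Where a further step of this class comes in, the estimate of the barrier in the conductor-like model of acetonitrile is the value in the gas phase plus 2.0 kcal/mol; the margin on that is 0.9 kcal/mol, the farthest that the span runs from its median; no error of a continuum model is in that margin, only the spread of the shift. Carried out on this step, the rule gives 9.7 kcal/mol plus 2.0 kcal/mol, that is 11.7 kcal/mol, while the conductor-like model of acetonitrile gives 11.9 kcal/mol, so that 0.2 kcal/mol lies between the two, inside the margin; had nothing been added, 2.2 kcal/mol would lie between the two.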